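A: The forecaster had the drawn structures, the bonds that change, the level, the medium and the question, and it had no number of the calculation. The drawing is this: `C[B:4](C)[CH2:5]/[CH:2]=[CH:3]\C(F)(F)F>>C[B:4](C)[C@@H:3](C(F)(F)F)[CH:2]=[CH2:5]`.

B: What can be read off it?

A: The step drawn here, read from left to right, is a 1,3-borotropic shift of an allylboron compound.

B: And atom by atom?

A: On the left, B4 carries two methyl groups and is bonded to the methylene end C5. C5 is joined to C2, and a double bond links C2 to C3, which bears the trifluoromethyl group. On the right, B4 sits on C3 and the double bond links C2 to C5. B4-C3 forms, B4-C5 breaks, C2-C3 drops to a single bond, and C5-C2 rises to a double bond.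

B: Where did the reasoning begin?

A: The forecaster reasoned that the trifluoromethyl group would pull electron density from C3. It expected C3 to be a poorer partner for boron, and it expected a weaker B4-C3 contact at the saddle point. The barrier should then stand above that of an unsubstituted allylboron compound.

B: And the look of the transition state?

A: The forecaster reasoned that boron on the carbon with the trifluoromethyl group would destabilise the product, and it expected an uphill step. It concluded that the transition state should be late, since the new bond should be the harder one to make. The forecaster pictured boron bridging C3 and C5. It expected B4-C3 to be somewhat shorter than B4-C5, and both should be stretched past a normal boron-carbon single bond.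

B: What does the calculation locate?

A: A saddle point with a single imaginary frequency of 295i cm-1, and the path runs in one stage.

B: Take the bond that forms.

A: The optimised structure has a B4-C3 distance of 1.99 Å at the transition state, set against a B4-C3 distance of 1.60 Å at the product end of the path. The blind forecast of 2.22 Å for B4-C3 at the transition state came out 0.23 Å too long.

B: And the bond that breaks?

A: It starts from a B4-C5 distance of 1.60 Å at the reactant end of the path and reaches a B4-C5 distance of 1.76 Å at the transition state. The forecast of 2.32 Å for B4-C5 came out 0.56 Å too long. Side by side, B4-C3 at the transition state, 1.99 Å, is longer than B4-C5, 1.76 Å.

B: What scale do we use for the electrons?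

A: By bond order is meant the Wiberg bond order in the IAO basis, by charge the IAO charge, at B3LYP-D3(BJ)/def2-SVP. The saddle point carries a bond order of 0.47 for B4-C3 at the transition state and a bond order of 0.65 for B4-C5.

B: And the carbon chain?

A: There the calculation has a bond order of 1.22 for C5-C2 and a bond order of 1.32 for C2-C3. B4-C3 stands at 49% of its change in bond order, and B4-C5 stands at 35% of its change in bond order. The two forming and breaking bonds have made 42% of their change in bond order on average. The blind forecast that the transition state would be late does not hold: the transition state is central.

B: That leaves the height of the climb. On what footing?

A: Unless something else is named, an energy here is an electronic energy at ωB97X-D/def2-TZVP on geometries from B3LYP-D3(BJ)/def2-SVP in the gas phase, and a barrier is counted from the minimum at the reactant end of the path.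

B: Does the medium move it?

A: Going from the gas phase to the SMD (solvation model based on density) continuum model of acetonitrile at B3LYP-D3(BJ)/def2-SVP, in electronic energy, moves the barrier, counted from the reactant at its lowest located minimum, by 0.4 kcal/mol, which counts as about the same. For the other medium, going from the gas phase to the SMD (solvation model based on density) continuum model of toluene at B3LYP-D3(BJ)/def2-SVP, in electronic energy, moves the barrier, counted from the reactant at its lowest located minimum, by 0.0 kcal/mol, which counts as about the same.

B: And the other functionals and basis sets?

A: Keeping the structures of the saddle point and of the minima on both sides as B3LYP-D3(BJ)/def2-SVP gave them, the barrier in electronic energy above the minimum at the reactant end of the path in the gas phase is 18.2 kcal/mol at B3LYP-D3(BJ)/def2-SVP, 20.3 kcal/mol at B3LYP-D3(BJ)/def2-TZVP, 14.6 kcal/mol at M06-2X/def2-TZVP, 18.0 kcal/mol at ωB97X-D/6-311+G(d,p) and 17.8 kcal/mol at ωB97X-D/def2-TZVP. The blind forecast of 21.0 kcal/mol for the barrier in electronic energy above the minimum at the reactant end of the path at ωB97X-D/def2-TZVP//B3LYP-D3(BJ)/def2-SVP in the gas phase came out 3.2 kcal/mol too high.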